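The bonds to be made in `CC(=O)[N-:7]/[N+:9](C)=[N:8]/C.c1csc([C:1]#[CH:5])c1>>CC(=O)[N:7]1[N:9](C)[N:8](C)[CH:5]=[C:1]1c1cccs1` are N8-C5 and N7-C1, and no bond is drawn as breaking. N8-N9 drops to a single bond. C5-C1, a triple bond in `[CH:5]#[C:1]c1cccs1`, stands as a double bond in `CC(=O)[N:7]1[C:1](c2cccs2)=[CH:5][N:8](C)[N:9]1C`, whose five-membered ring holds N7, N9, N8, C5 and C1. In `C/[N:8]=[N+:9](\C)[N-:7]C(C)=O`, N7 carries the acetyl group and a formal negative charge, N9 a methyl group and a formal positive charge, and N8 a methyl group. In the other partner, C1 carries the thienyl ring and C5 a hydrogen.

The step drawn here, read from left to right, is a 1,3-dipolar cycloaddition of an azimine to an alkyne.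

The saddle point of this step and the minima on both sides were optimised at B3LYP-D3(BJ)/def2-SVP, in gas phase. How high does the saddle point stand above the separated molecules? What reaction energy goes with it? And how much do these numbers differ from one level to the next?

Unless something else is named, an energy here is an electronic energy at B3LYP-D3(BJ)/def2-SVP in the gas phase, and a barrier is counted from the separated molecules. The calculation finds a 5.9 kcal/mol barrier in electronic energy above the separated molecules at B3LYP-D3(BJ)/def2-SVP in the gas phase. The step as a whole comes with a reaction energy of -64.8 kcal/mol in electronic energy between the separate, relaxed molecules of the two sides at B3LYP-D3(BJ)/def2-SVP in the gas phase.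

Every other level is a single point on those optimised structures. What is the barrier with a change of basis set alone? That change brings an 11.2 kcal/mol barrier in electronic energy above the separated molecules at B3LYP-D3(BJ)/def2-TZVP//B3LYP-D3(BJ)/def2-SVP in the gas phase. Beside it stands a reaction energy of -54.7 kcal/mol in electronic energy between the separate, relaxed molecules of the two sides at B3LYP-D3(BJ)/def2-TZVP//B3LYP-D3(BJ)/def2-SVP in the gas phase. Set against B3LYP-D3(BJ)/def2-SVP, B3LYP-D3(BJ)/def2-TZVP//B3LYP-D3(BJ)/def2-SVP raises the barrier, counted from the separated molecules, by 5.3 kcal/mol, both in electronic energy in the gas phase.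

A different basis set appears again in the next single point, which yields a 15.5 kcal/mol barrier in electronic energy above the separated molecules at B3LYP/6-31G(d)//B3LYP-D3(BJ)/def2-SVP in the gas phase. For the whole step, the same single points yield a reaction energy of -54.3 kcal/mol in electronic energy between the separate, relaxed molecules of the two sides at B3LYP/6-31G(d)//B3LYP-D3(BJ)/def2-SVP in the gas phase. Set against B3LYP-D3(BJ)/def2-SVP, B3LYP/6-31G(d)//B3LYP-D3(BJ)/def2-SVP raises the barrier, counted from the separated molecules, by 9.6 kcal/mol, both in electronic energy in the gas phase.

What does another functional give on the basis set of the optimisation? The answer is a 5.1 kcal/mol barrier in electronic energy above the separated molecules at PBE0-D3(BJ)/def2-SVP//B3LYP-D3(BJ)/def2-SVP in the gas phase. The step as a whole then comes with a reaction energy of -73.2 kcal/mol in electronic energy between the separate, relaxed molecules of the two sides at PBE0-D3(BJ)/def2-SVP//B3LYP-D3(BJ)/def2-SVP in the gas phase. Set against B3LYP-D3(BJ)/def2-SVP, PBE0-D3(BJ)/def2-SVP//B3LYP-D3(BJ)/def2-SVP moves the barrier, counted from the separated molecules, by 0.8 kcal/mol, which counts as about the same, both in electronic energy in the gas phase.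

Keeping that functional and changing the basis set leads to a 9.9 kcal/mol barrier in electronic energy above the separated molecules at PBE0-D3(BJ)/def2-TZVP//B3LYP-D3(BJ)/def2-SVP in the gas phase. Its counterpart for the whole step is a reaction energy of -64.1 kcal/mol in electronic energy between the separate, relaxed molecules of the two sides at PBE0-D3(BJ)/def2-TZVP//B3LYP-D3(BJ)/def2-SVP in the gas phase. Set against B3LYP-D3(BJ)/def2-SVP, PBE0-D3(BJ)/def2-TZVP//B3LYP-D3(BJ)/def2-SVP raises the barrier, counted from the separated molecules, by 3.9 kcal/mol, both in electronic energy in the gas phase.

The series ends with yet another functional, on the basis set of the optimisation, and with a 10.2 kcal/mol barrier in electronic energy above the separated molecules at ωB97X-D/def2-SVP//B3LYP-D3(BJ)/def2-SVP in the gas phase. Alongside it the calculation places a reaction energy of -71.5 kcal/mol in electronic energy between the separate, relaxed molecules of the two sides at ωB97X-D/def2-SVP//B3LYP-D3(BJ)/def2-SVP in the gas phase. Set against B3LYP-D3(BJ)/def2-SVP, ωB97X-D/def2-SVP//B3LYP-D3(BJ)/def2-SVP raises the barrier, counted from the separated molecules, by 4.3 kcal/mol, both in electronic energy in the gas phase.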